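Student: What has to be made and what has to be broken in `C[C:7]#[N+:2][N-:5]/[C:4](C)=[N:9]/c1cccc(Cl)c1>>C[c:7]1[n:2][n:5][c:4](C)[n:9]1-c1cccc(Cl)c1`?

Tutor: The one bond to be made is C7-N9, and the list of bonds to be broken is empty. As drawn, from left to right, this step is a ring closure of an N-imidoyl nitrile imine to a 4H-1,2,4-triazole. Let us read the two sides in turn, beginning with the left. It shows one open-chain molecule, and its nitrile imine part is the run of atoms C7, N2 and N5. There, C7-N2 is drawn as a triple bond, N2 carries a formal positive charge and N5 a formal negative charge. N5-C4 is drawn as a single bond and C4-N9 as a double bond, and N9 stands at the far end of the chain from C7. The right side is also one molecule, a five-membered ring of two carbons and three nitrogens, with no formal charge on any atom. C7-N9 closes that ring by joining the two ends of the chain. Drawn with localised bonds, the ring has C7-N2 as a double bond where the left side has a triple one. N5-C4 rises to a double bond, and C4-N9 drops to a single bond. At the reacting atoms, C7 carries a methyl group and N9 carries the meta-chlorophenyl group, while C4 holds the other methyl group.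

The class is one in which one molecule becomes another; a single level serves throughout, B3LYP-D3(BJ)/def2-SVP in the gas phase, for geometries and harmonic frequencies too; both reaction energies are taken between the reactant and the product, each at its lowest located minimum, the reactant side's energy being taken off the product side's. This step has an electronic reaction energy of -50.3 kcal/mol; with zero-point energy it stands at -48.1 kcal/mol: a correction of +2.2 kcal/mol. Every vibration keeps some energy even at absolute zero, its zero-point energy; the number of molecules stays the same, so no free motion is traded for vibration: the correction comes from vibrations that have grown stiffer or softer. Over 14,077 computed steps of every class in which one molecule becomes another (up to 26 non-hydrogen atoms), around a median of 0.0 kcal/mol, four in five of the corrections lie from -0.9 kcal/mol to +1.8 kcal/mol; so a step of no known class is estimated by its electronic reaction energy unchanged, with 1.8 kcal/mol as the margin. The 33 steps counted for this class have their median correction at +2.3 kcal/mol, and four in five of the corrections lie between +2.1 kcal/mol and +2.9 kcal/mol; this step lies inside that range. The class's rule gives a further step's reaction energy with zero-point energy as its electronic reaction energy plus 2.3 kcal/mol, give or take 0.6 kcal/mol (how far that range reaches from its median); both margins are on the correction between the two kinds of energy, neither on the level's own error. On this step the coarser rule adds nothing: -50.3 kcal/mol against -48.1 kcal/mol computed, 2.2 kcal/mol apart, outside the coarser rule's margin of 1.8 kcal/mol. By the class's rule the estimate is -50.3 kcal/mol plus 2.3 kcal/mol, or -48.0 kcal/mol: a gap of 0.1 kcal/mol to the computed -48.1 kcal/mol, inside that rule's margin of 0.6 kcal/mol; on this step the class's rule is the closer of the two. On the same geometries the more reliable ωB97M-V/def2-TZVP gives this step an electronic reaction energy of -57.4 kcal/mol.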